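How far along its path does the saddle point of this rearrangement lie, and where does that stand among steps of its kind?

Let us start from the drawing, `CO[C:5](=[CH2:6])[CH2:8][O:9][C:1](SC)=[S:7]>>CO[C:5]([CH2:6][S:7][C:1](SC)=[O:9])=[CH2:8]`, and look at which groups sit on or next to the reacting atoms. C5 is the middle carbon of a three-carbon unit. It carries a methoxy group, and it is joined to two methylene carbons, C6 and C8. In the reactant, C6 is the bare methylene end of the carbon-carbon double bond C5-C6, with two hydrogens and no other group. C8 is joined to C5 by a single bond and carries O9. O9 links C8 to C1. C1 has three neighbours: O9, the doubly bonded S7, and an unlabelled sulfur that bears a methyl group. This methylthio group stays on C1 on both sides of the arrow, and the methoxy group stays on C5. The molecule has two sulfur atoms, and S7 is the one among the reacting atoms.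

The step drawn here, read from left to right, is a concerted [3,3] rearrangement of an O-allylic thiono compound to the S-allylic thiolo compound.

Now walk along the labels: C6, C5, C8, O9, C1, S7. These six atoms are the reacting atoms, and in the reactant they make an open chain with C6 and S7 at its two ends. Both sides of the arrow carry the same atoms, and each side is one neutral molecule. On the left, S7 is bonded to C1 alone. On the right, it holds C6 as well, so S7-C6 is the new bond that forms. On the left, O9 is bonded to both C8 and C1. On the right, it is bonded to C1 alone, so O9-C8 breaks.

The double bonds shift in the same step. S7-C1 drops to a single bond, and C1-O9 rises to a double bond. C5-C6 drops to a single bond, and C8-C5 rises to a double bond. In the product, C8 is the bare methylene end, and C6 is the carbon bonded to S7. C1 now bears the doubly bonded O9, S7 and the methylthio group. At the saddle point, the six reacting atoms form a ring, and they lie roughly as in the boat form of cyclohexane.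

At B3LYP-D3(BJ)/def2-SVP in the gas phase: electronic energies, counted from the minimum at the reactant end of the path; a bond's progress is the share made of its change in Wiberg bond order between the path's two ends. This step's barrier is 26.3 kcal/mol and its reaction energy -10.1 kcal/mol. The saddle point has S7-C6 at 2.65 Å (bond order 0.26) and O9-C8 at 1.95 Å (bond order 0.40). 41%: so far, on the mean, the two forming and breaking bonds have come at the saddle point; over 205 steps of the class, computed alike, the median is 42%, and the middle eight tenths run from 40% to 44%: this step lies at the lower edge of that span, within a point of its end. Of these steps the half with a reaction energy of -11.7 kcal/mol or under has its saddle points at a median of 41%, the other half at 43%: 2 points apart, the more downhill half the less far along, but step by step the tie is weak (a correlation of +0.47 between reaction energy and progress; under +0.50): in this class the two halves do not part clearly; this step is of the less downhill half. Three classes, computed alike and ordered by their median reaction energies, each with that median and, behind it, the median of how far the bonds have come at its saddle points: a gas-phase shift of a hydrogen from oxygen to silicon within the Lewis adduct of a silylene with a single water or alcohol molecule, the second half of the insertion into the O-H bond, 101 steps: -55.2 kcal/mol, 60%; this step's class, 205 steps: -11.7 kcal/mol, 42%; a 1,3-borotropic shift of an allylboron compound, 155 steps: +4.5 kcal/mol, 54%. In 0 of every 100 steps of this step's class the bond that stands in S7-C6's place is further along at the saddle point than the one in O9-C8's, in 77 the other way round; in 23 the two are level or no call can be made; in this step O9-C8 is the further along. A next step of this step's class has 2 points to allow for around the class's median: eight of ten or more of its steps keep within that.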